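What can be said about this barrier before anything is computed for this molecule? Start with the drawing and see which bonds have to move.

The reactant is `C[C:3](N)([NH2:4])[CH:1](C)C[CH:5]=[O:7]`. C3 carries a methyl group, two amino groups and the link to C1. C1 carries a methyl group and a methylene that leads on to the aldehyde carbon C5, which is double-bonded to O7. The products are `[H]/[N:4]=[C:3](/C)N` and `C[CH:1]1C[CH:5]1[OH:7]`. Reading across: C3-C1 breaks and the molecule falls into two fragments. C1-C5 forms, and with the methylene between C1 and C5 that closes a three-membered carbon ring. H4 leaves nitrogen, so N4-H4 breaks, and O7-H4 forms. C3-N4 rises to a double bond, and C5-O7 drops to a single bond. At the transition state the reacting atoms C1, C5, O7, H4, N4 and C3 form a ring of six atoms.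

With nothing calculated for this case, the one resource is a collection of reactions with the same bond changes. What exactly ties that collection together?

The class is defined by the bonds that form, break and change their bond order (C1-C5 and O7-H4 form, C3-C1 and N4-H4 break, and C3-N4 and C5-O7 change their bond order), by one reactant molecule and by the RGD1 data set, computed anew at B3LYP-D3(BJ)/def2-SVP; nothing else is shared by rule. The numbers of the class are counted over 47 of the reactions of this class from the RGD1 data set that we have computed anew, each with a path of our own that joins its two ends.

Before leaning on the card, ask how close it comes to its own members. For the energy conventions: barriers are counted from the minimum at the reactant end of the path; unless something else is named they are given in electronic energy, in the gas phase, at ωB97M-V/def2-TZVP//B3LYP-D3(BJ)/def2-SVP. The self-test of the card yields a mean absolute error of 12.1 kcal/mol for the card's own estimate of the barrier in electronic energy (the median of the other members), each member left out in turn. Also worth noting for later: for 13% of the members the left-out estimate lies within two kcal/mol of the calculated barrier.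

Now the anchor itself. The card has a median barrier of the class of 69.4 kcal/mol in electronic energy above the minimum at the reactant end of the path.

How does that carry over to this molecule? Here the class card's estimate of 69.5 kcal/mol for the barrier in electronic energy above the minimum at the reactant end of the path at ωB97M-V/def2-TZVP//B3LYP-D3(BJ)/def2-SVP in the gas phase, made without this reaction, came out 18.1 kcal/mol too high.

This reaction's own saddle point was located too, and the calculation finds a barrier of 51.4 kcal/mol in electronic energy above the minimum at the reactant end of the path at ωB97M-V/def2-TZVP//B3LYP-D3(BJ)/def2-SVP in the gas phase. Between the two ends of the path lies a reaction energy of 10.3 kcal/mol in electronic energy between the minima at the two ends of the path at ωB97M-V/def2-TZVP//B3LYP-D3(BJ)/def2-SVP in the gas phase.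

Next question: where do the four bonds stand at the saddle point, and does the card place them? The spread within the class comes as a 10th-percentile C1-C5 length of 1.75 Å at the transition states of the class and a 10th-percentile O7-H4 length of 1.07 Å. For the breaking bonds the card holds a median C3-C1 length of 2.38 Å and a 90th-percentile N4-H4 length of 1.46 Å.

Bond by bond for this reaction, starting with the ring closure: the class card's estimate of 1.99 Å for C1-C5 at the transition state, made without this reaction, came out 0.02 Å too long. For the hydrogen's new partner, the class card's estimate of 1.57 Å for O7-H4 at the transition state, made without this reaction, came out 0.02 Å too long. For the carbon-carbon bond that is given up, the class card's estimate of 2.38 Å for C3-C1 at the transition state, made without this reaction, came out 0.18 Å too short. For the bond from nitrogen to hydrogen, the class card's estimate of 1.08 Å for N4-H4 at the transition state, made without this reaction, came out 0.01 Å too long.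

The optimised saddle point itself has C1-C5 at 1.97 Å and O7-H4 at 1.55 Å and C3-C1 at 2.56 Å and N4-H4 at 1.07 Å at the transition state.

How far along is which bond? A note on the measure: the bond orders are of Wiberg's kind, in the IAO basis, at B3LYP-D3(BJ)/def2-SVP. Among the heavy-atom bonds, at the transition state, C1-C5 is less advanced than C3-C1. Set against the hydrogen transfer, at the transition state, O7-H4 is less advanced than C1-C5. Within the transfer itself, N4-H4 and O7-H4 are about equally far along at the transition state. As for the position on the path, the transition state is central.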